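Notes to self on the ring closure of `Cc1c[nH]c(N)c1` to `CC1=C[C@]2(N)N[C@H]12`. With labels the step is `C[c:3]1[cH:4][c:7](N)[nH][cH:2]1>>C[C:3]1=[CH:4][C@:7]2(N)N[C@H:2]12`.

Start with what sits where. The reactant is a five-membered ring with one ring nitrogen. C2 and C7 are the two carbons next to that nitrogen. C7 carries the amino group, C2 carries a hydrogen. C3 carries the methyl group and is bonded to C2. C4 carries a hydrogen and stands between C3 and C7. In the product a new bond C2-C7 forms across the ring. That gives a three-membered ring of C2, C7 and the nitrogen, joined along the new bond to a four-membered ring of C2, C3, C4 and C7. The product is drawn with a double bond between C3 and C4. Nothing breaks.

What would one guess from the drawings alone? The forecaster reasoned that closing the ring across would cost the reactant all of its cyclic delocalization. It reasoned that the two ends are tied into one small ring and could turn only in the sense that is unfavourable for four electrons. The forecaster expected the bicyclic product to lie very high in energy, so the transition state should sit close to the product, with the two carbons already near each other. The forecaster thought that the methyl and amino groups would help only marginally. It expected one transition state and no intermediate.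

Conventions, set down once: what follows is electronic energy at B3LYP-D3(BJ)/def2-SVP in the gas phase wherever nothing else is named, with each barrier counted from the minimum at the reactant end of the path. Also, by bond order is meant the Wiberg bond order in the IAO basis, by charge the IAO charge.

Now along the path, watching the distance between the two carbons beside the nitrogen. Where is the top? The calculation gives that the transition state lies at 23% of the stretch of the path in which the bonds change. A point right next to it shows how the new bond stands there: 26% into the stretch of the path in which the bonds change, the electronic energy at B3LYP-D3(BJ)/def2-SVP in the gas phase stands at 88.9 kcal/mol above the minimum at the reactant end of the path; C2-C7 is 1.93 Å long (bond order 0.39).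

For the height of the step the calculation gives a barrier of 88.9 kcal/mol in electronic energy above the minimum at the reactant end of the path at B3LYP-D3(BJ)/def2-SVP in the gas phase. On the same geometry, the second level gives a barrier of 86.7 kcal/mol in electronic energy above the minimum at the reactant end of the path at ωB97M-V/def2-TZVP//B3LYP-D3(BJ)/def2-SVP in the gas phase. On the height: the blind forecast of 74.0 kcal/mol for the barrier in electronic energy above the minimum at the reactant end of the path at B3LYP-D3(BJ)/def2-SVP in the gas phase came out 14.9 kcal/mol too low.

On the position of the top: the blind forecast that the transition state would be late does not hold: judged by how far the bond changes have come, the transition state is early.

Next thing to look at is the product end, again the same pair of carbons and the energy there. In the calculation, 97% into the stretch of the path in which the bonds change, the electronic energy at B3LYP-D3(BJ)/def2-SVP in the gas phase stands at 78.2 kcal/mol above the minimum at the reactant end of the path; C2-C7 is 1.54 Å long (bond order 0.85).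

Last question for these notes is how the path is shaped between the two ends: the blind forecast that the path would run in one stage holds: the path has a single stage.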